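`C[C:1](C)([C:4]#[CH:2])[O:6][S@@:7](=O)c1cc(F)cc(F)c1>>C[C:1](C)=[C:4]=[CH:2][S:7](=O)(c1cc(F)cc(F)c1)=[O:6]`

`COc1ccc([S@:7](=O)[O:6][C:1](C)(C)[C:4]#[CH:2])cc1>>COc1ccc([S:7](=O)([CH:2]=[C:4]=[C:1](C)C)=[O:6])cc1`

Read from left to right, both reactions drawn here are of one class: each is a [2,3] rearrangement of a propargyl sulfinate to an allenyl sulfone.

The one change between the two structures is the aryl ring on sulfur S7. The 3,5-difluorophenyl member has two fluorines on that ring, each two ring bonds away from the carbon attached to S7. The 4-methoxyphenyl member has one methoxy group on that ring, straight across from the same carbon. Each starting molecule is a sulfinate ester. C1 carries two methyl groups and is bonded to O6 and C4. C4 and C2 are the two carbons of a terminal alkyne, and C2 bears its hydrogen. O6 links C1 to S7, which also holds a double-bonded oxygen and the aryl ring. In both members, C2-S7 forms and C1-O6 breaks in the same step, and the reacting atoms C1, C4, C2, S7 and O6 form a ring of five atoms at the transition state. C4-C1 rises to a double bond, C2-C4 drops to a double bond, and O6-S7 rises to a double bond. The aryl ring is attached directly to S7, an atom that gains a bond, and the fluorines and the methoxy group stand further off on that ring. Each product is an allenyl sulfone: C2, C4 and C1 form the allene, with the two methyl groups on C1, and S7 sits on C2 with two double-bonded oxygens and its aryl ring.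

At 1.0 kcal/mol or less a gap counts as too close to call; the zero of both barriers is the reactant at its lowest located minimum; both levels use one set of geometries, optimised at B3LYP-D3(BJ)/def2-SVP; electronic energy and the gas phase apply to every barrier here.

At M06-2X/def2-TZVP, the 3,5-difluorophenyl member has a barrier of 32.2 kcal/mol and the 4-methoxyphenyl member one of 28.8 kcal/mol; the 4-methoxyphenyl member's is the lower by 3.4 kcal/mol.

The 3,5-difluorophenyl member comes to a barrier of 30.5 kcal/mol at ωB97M-V/def2-TZVP, the 4-methoxyphenyl member to one of 26.4 kcal/mol; between the two lies a gap of 4.1 kcal/mol, the 4-methoxyphenyl member being the lower.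

The change from M06-2X/def2-TZVP to ωB97M-V/def2-TZVP moves the 3,5-difluorophenyl member's barrier by -1.7 kcal/mol and the 4-methoxyphenyl member's by -2.4 kcal/mol: the gap (the 4-methoxyphenyl member's barrier less the 3,5-difluorophenyl member's) goes from -3.4 kcal/mol to -4.1 kcal/mol and so moves by 0.7 kcal/mol.

Over 58 counted pairs, made of 42 reactions of this class, 1.9 kcal/mol is the median size of a barrier's move and 0.2 kcal/mol that of a gap's; eight of ten gaps move by 0.5 kcal/mol or less; 18 of the pairs have a gap that is called at M06-2X/def2-TZVP: at ωB97M-V/def2-TZVP the order is kept in 14 of these, turned round in none and too close to call in 4; this pair is one of those counted.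

Where a further pair of the class comes in, the gap at ωB97M-V/def2-TZVP is estimated as the gap at M06-2X/def2-TZVP, plus or minus 0.5 kcal/mol in eight cases of ten; a single barrier is another matter: its median move, 1.9 kcal/mol, is at least twice the gap's, 0.2 kcal/mol; the 0.5 kcal/mol comes from the spread of the gaps' moves and says nothing of the error of either level.

Worked on this pair: a move of 0.7 kcal/mol, beyond the allowance of 0.5 kcal/mol; the 4-methoxyphenyl member has the lower barrier at M06-2X/def2-TZVP and at ωB97M-V/def2-TZVP alike: the order holds.

How often such an estimate holds was counted on some computed cases of the class; for further cases it may hold less often.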